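The ylide `C=C/[CH:4]=[N+:2](/C)[CH2-:7]` presents three atoms to a partner: C4, N2 and C7. C4 is a methine carbon that carries a vinyl group, N2 carries a methyl group and a formal positive charge, and C7 is a bare methylene end with a formal negative charge. The alkyne `OC[C:9]#[CH:5]` presents two atoms: C9 carries the hydroxymethyl group, and C5 is the terminal carbon with a single hydrogen. Both reactants therefore have one reacting carbon with a substituent and one without, and two orientations exist. Whichever way the alkyne lies, C4 and C7 each gain one new carbon-carbon bond and a ring of five atoms closes. Along the path called substituted carbon at unsubstituted carbon, `C=C/[CH:4]=[N+:2](/C)[CH2-:7].OC[C:9]#[CH:5]>>C=C[C@H:4]1[N:2](C)[CH2:7][C:9](CO)=[CH:5]1`, C4-C5 forms and C7-C9 forms. Along the path called substituted carbon at substituted carbon, `C=C/[CH:4]=[N+:2](/C)[CH2-:7].OC[C:9]#[CH:5]>>C=C[C@H:4]1[N:2](C)[CH2:7][CH:5]=[C:9]1CO`, C4-C9 forms and C7-C5 forms. In both, C4-N2 drops to a single bond, and the triple bond between C5 and C9 drops to a double bond. The product `C=C[C@@H:4]1[CH:5]=[C:9](CO)[CH2:7][N:2]1C` has C9 bonded to C7 and C5 bonded to C4; the product `C=C[C@@H:4]1[C:9](CO)=[CH:5][CH2:7][N:2]1C` has C9 bonded to C4 and C5 bonded to C7.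

From the structures alone, the vinyl group would be expected to pull filled-orbital density out toward its own terminal carbon. The forecaster reasoned that the bare C7 would then be the end with the larger coefficient and the greater nucleophilic character. The forecaster judged that C4 would be less eager to lead the bond formation. On the alkyne, the larger lobe of the empty orbital should lie on the terminal C5. The forecaster expected that C7 and C5 would make the preferred first contact, and that C4 and C9 would close the ring in the less developed part of the transition state. Pairing C4 with C5 and C7 with C9 should raise the barrier. The forecaster expected that the substituted carbon at substituted carbon path would have the lower barrier.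

The level is ωB97M-V/def2-TZVP//B3LYP-D3(BJ)/def2-SVP in the gas phase, the energies are given in electronic energy and a barrier is counted from the separated molecules, unless something else is named. The blind forecast that the substituted carbon at substituted carbon path would have the lower barrier does not hold: the barrier in electronic energy above the separated molecules at ωB97M-V/def2-TZVP//B3LYP-D3(BJ)/def2-SVP in the gas phase on the substituted carbon at substituted carbon path, -0.9 kcal/mol, and that on the substituted carbon at unsubstituted carbon path, -0.3 kcal/mol, are about the same.

At each transition state the reacting atoms form a ring of five atoms, and two distances describe how that ring is closing. The contacts differ between the paths: C4 meets C5 on one and C9 on the other, while C7 meets C9 on one and C5 on the other. In the optimised structures, C7-C9 at the transition state of the substituted carbon at unsubstituted carbon path, 2.38 Å, is shorter than C4-C5, 2.51 Å. On the other orientation, C7-C5 at the transition state of the substituted carbon at substituted carbon path, 2.34 Å, is shorter than C4-C9, 2.64 Å.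

How far has each new bond come at these geometries? By bond order is meant the Wiberg bond order in the IAO basis, at B3LYP-D3(BJ)/def2-SVP. C4-C5 stands at 18% of its change in bond order at the transition state of the substituted carbon at unsubstituted carbon path, and C7-C9 stands at 22% of its change in bond order. C7-C9 and C4-C5 are about equally far along at the transition state of the substituted carbon at unsubstituted carbon path. For the other pairing of atoms, C4-C9 stands at 14% of its change in bond order at the transition state of the substituted carbon at substituted carbon path, and C7-C5 stands at 24% of its change in bond order. The transition state is early in both paths.

Setting the two barriers side by side, the barrier in electronic energy above the separated molecules at ωB97M-V/def2-TZVP//B3LYP-D3(BJ)/def2-SVP in the gas phase of the substituted carbon at unsubstituted carbon path and that of the substituted carbon at substituted carbon path lie 0.6 kcal/mol apart, which counts as about the same. The substituted carbon at substituted carbon path and the substituted carbon at unsubstituted carbon path lie too close to name a winner.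

Both products hold a ring of five atoms with one carbon-carbon double bond, and they differ in the ring atom bonded to C9 besides C5: C7 in one product, C4 in the other. The reaction energy in electronic energy between the separate, relaxed molecules of the two sides at ωB97M-V/def2-TZVP//B3LYP-D3(BJ)/def2-SVP in the gas phase on the substituted carbon at substituted carbon path, -83.9 kcal/mol, and that on the substituted carbon at unsubstituted carbon path, -83.8 kcal/mol, are about the same. For the same two saddle points, the barrier in electronic energy above the separated molecules at B3LYP-D3(BJ)/def2-SVP in the gas phase on the substituted carbon at unsubstituted carbon path, -2.0 kcal/mol, is higher than that on the substituted carbon at substituted carbon path, -3.1 kcal/mol.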